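Let us put the step on the board, labels and all: `COc1cc(cc(OC)c1OC)/[CH:2]=[CH:7]/C([C@@H]1C(C=CCC1)=O)=O.o1[cH:5][cH:4][cH:1][cH:8]1>>c1(cc([C@@H:2]2[C@@H:7](C(=O)[C@H]3CCC=CC3=O)[C@@H:8]3[CH:1]=[CH:4][C@H:5]2O3)cc(c1OC)OC)OC`.

On seeing these structures, one would think first that the furan should be a reluctant diene, because it would give up the stabilisation of its ring on reaction. That was the forecaster's opening thought. The forecaster was shown the drawings, the bonds that change, the method and the questions, but no number.

Let us read the drawing before we go on. C5 and C8 are the furan carbons bonded to oxygen, and C2 and C7 are the alkene carbons of the substrate. C2 carries the trimethoxyphenyl ring and C7 carries the open-chain ketone. The ring ketone and the ring alkene of the substrate are drawn unchanged on both sides. In the drawn product the oxygen bridges C5 and C8 across a carbon ring made of C2, C7, C8, C1, C4 and C5. There C4-C1 is a double bond, and C2-C7, C5-C4 and C1-C8 are single bonds.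

Now back to the forecast. The forecaster reasoned that the ketone on C7 should make C2 the electrophilic end of the alkene. It argued that the aryl group on C2 would weaken that electrophilicity by donating into the enone, and that this conjugation would be partly lost at the saddle point. Substitution at C2 should also leave this alkene less reactive than a simple vinyl ketone. On the other side of the ledger, dispersion contact between the furan and the large substrate should help, and no entropy penalty would be counted. The forecaster judged that these effects would roughly offset each other.

The forecaster reasoned that polarisation from the carbonyl group should make C2-C5 the shorter of the two new bonds at the transition state. It reasoned that the alpha carbon of the furan would attack at C2 and that negative charge would build on the C7 side. The forecaster argued that the aryl group should keep this difference moderate rather than extreme.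

Now we turn to the calculation. The drawing shows a Diels-Alder reaction. The origin of energies and structures is the neural network potential OrbMol v2. The potential aims to copy ωB97M-V with def2-TZVPD. A small network trained on related steps at the potential's target DFT level corrected both geometries and energies. Barriers count from the isolated molecules, as gas-phase electronic energy.

How high is the saddle point? The calculation finds a barrier that comes to 16.1 kcal/mol. The blind guess of 21.0 kcal/mol for the barrier came out 4.9 kcal/mol too high. The barrier is that of a single initial conformer.

And the two sides of the step? For those we have an energy of reaction of -10.6 kcal/mol, between the separated, relaxed molecules of the two sides.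

Next we look at the bonds themselves. GFN2-xTB gave the Wiberg bond orders and the charges. We begin on the furan ring, where the saddle point has a C5-C4 bond order of 1.25 at the saddle, a C4-C1 bond order of 1.56 and a C1-C8 bond order of 1.32. The alkene of the substrate shows a C2-C7 bond order of 1.36. Between the two molecules we read a C2-C5 bond order of 0.45 and a C7-C8 bond order of 0.27.

Our yardstick for the new bonds is C2-C5 measuring 1.57 Å at the end of the path and C7-C8 measuring 1.58 Å at the path's product end.

Back at the saddle point, we find a C2-C5 distance of 1.95 Å in the transition structure. The forecast of 2.08 Å for C2-C5 turned out 0.13 Å too long. For the second new bond we find C7-C8 measuring 2.29 Å at the transition state. The guess of 2.38 Å for C7-C8 came out 0.09 Å too long. The carbonyl group on the alkene lies away from the diene (exo), and the other approach is not told here.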